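`C[Se@:2](=[O:1])[CH2:3][CH2:9]C(=O)C(F)(F)F`

We begin with what stays the same in both reactions. A methyl group and O1 sit on Se2, and Se2 is bonded to C3, which is bonded to C9, the carbon that carries H9. The trifluoroacetyl member is drawn as `C[Se@:2](=[O:1])[CH2:3][CH2:9]C(=O)C(F)(F)F>>C[Se:2][OH:1].O=C(C(F)(F)F)[CH:9]=[CH2:3]`, and the acetamido member as `CC(=O)N[CH2:9][CH2:3][Se@@:2](C)=[O:1]>>CC(=O)N[CH:9]=[CH2:3].C[Se:2][OH:1]`. In each, H9 passes from C9 to O1: H9-O1 forms, H9-C9 breaks, C3-Se2 breaks, Se2-O1 drops to a single bond, and C9-C3 rises to a double bond. On the product side, Se2 carries O1, O1 carries the former H9, and C9 and C3 are the two ends of a new double bond.

One thing differs: the group on C9, a trifluoroacetyl group in one member and an acetamido group in the other. C9 loses H9 and gains double-bond character: the change sits directly on a reacting atom. How high is the barrier in each member? What happens to H9-C9, the bond on the changed carbon? What happens to C3-Se2, the bond on its neighbour? And how are the charges on the reacting atoms placed?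

We need energies now: unless something else is named, an energy here is an electronic energy at ωB97M-V/def2-TZVP on geometries from B3LYP-D3(BJ)/def2-SVP in the gas phase, and a barrier is counted from the reactant at its lowest located minimum. Now to the group on C9: going from the acetamido member to the trifluoroacetyl member lowers the barrier in electronic energy above the reactant at its lowest located minimum at ωB97M-V/def2-TZVP//B3LYP-D3(BJ)/def2-SVP in the gas phase by 10.8 kcal/mol, from 30.0 kcal/mol to 19.2 kcal/mol.

For the bonds and atoms, the charges are IAO charges and the bond orders are of Wiberg's kind, in the IAO basis, at B3LYP-D3(BJ)/def2-SVP. The group stands on C9. The bond to ask about next is H9-C9. H9-C9 at the transition state of the trifluoroacetyl member, 1.38 Å, is longer than that bond at the transition state of the acetamido member, 1.34 Å. Within each member, H9-C9 and H9-O1 are about equally far along at the transition state of the trifluoroacetyl member, and H9-C9 and H9-O1 are about equally far along at the transition state of the acetamido member. On the side of O1, the two members are about the same in the H9-O1 distance, the charge on H9 and the charge on O1, all at the transition state.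

We move on to C3-Se2, the bond that ties the chain to selenium. C3-Se2 at the transition state of the acetamido member, 2.46 Å, is longer than that bond at the transition state of the trifluoroacetyl member, 2.21 Å. Turning to how the bonds stand against each other, at the transition state of the trifluoroacetyl member, C3-Se2 is less advanced than H9-C9, and H9-O1 is further along than C3-Se2 at the transition state of the trifluoroacetyl member.

Now the reacting atoms. The charge on C9 at the transition state of the acetamido member, -0.19 e, is more positive than that at the transition state of the trifluoroacetyl member, -0.36 e, and the charge on C3 at the transition state of the trifluoroacetyl member, -0.31 e, is more negative than that at the transition state of the acetamido member, -0.28 e. At Se2, the charge on Se2 at the transition state of the trifluoroacetyl member, 0.89 e, is more positive than that at the transition state of the acetamido member, 0.73 e. As for its position on the path, the transition state is central in both members. At the end of the step, the reaction energy in electronic energy between the separate, relaxed molecules of the two sides at ωB97M-V/def2-TZVP//B3LYP-D3(BJ)/def2-SVP in the gas phase for the trifluoroacetyl member, 5.0 kcal/mol, is higher than that for the acetamido member, 0.6 kcal/mol.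

And how does the C3-Se2 distance at the transition state go with the barrier? In this pair the lower barrier in electronic energy above the reactant at its lowest located minimum at ωB97M-V/def2-TZVP//B3LYP-D3(BJ)/def2-SVP in the gas phase goes with the shorter C3-Se2 distance at the transition state.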